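The bonds that have to be made and broken are named by the atom labels of the reaction as drawn, `c1n[cH:2][n:7][n:3][cH:5]1.CS[C:8]#[CH:9]>>CS[c:8]1[cH:2]nc[cH:5][cH:9]1.[N:3]#[N:7]`. The step drawn here, read from left to right, is a Diels-Alder reaction of a triazine or pyridazine with an alkyne in which dinitrogen leaves in the same kinetic step. From the saddle point the path followed at this level leads down to the aromatic ring and dinitrogen and passes the bicyclic adduct's geometry without stopping at a minimum. The triazine is a six-membered ring of three nitrogen and three carbon atoms, and its labelled part is the chain C2, N7, N3, C5. Unlabelled, a further nitrogen atom is bonded to C2 and a further carbon atom to C5, and these two are bonded to each other. The second reactant is an alkyne with a triple bond between C8 and C9. Of the reacting carbon atoms, C2, C5 and C9 each carry one hydrogen atom, and C8 carries a methylsulfanyl group through its sulfur atom. On the product side C5-C9 and C2-C8 are new bonds, while C5-N3 and N7-C2 are gone. The products are two molecules: dinitrogen, with a triple bond between N3 and N7, and a pyridine. In that six-membered ring C8 and C9 are neighbours joined by a ring bond, and the sulfur group on C8 is separated from the ring nitrogen by C2. Only the level of the energy changes: the geometries are those of B3LYP-D3(BJ)/def2-SVP; electronic energies in the gas phase are used throughout; reaction energies are differences between the separate, relaxed molecules of the two sides. At M06-2X/def2-TZVP this step's reaction energy is -100.2 kcal/mol; at ωB97M-V/def2-TZVP it is -101.0 kcal/mol: the reaction energy shifts by -0.8 kcal/mol. For this class (156 counted steps), the median shift is -1.3 kcal/mol, with eight of ten between -2.0 kcal/mol and -0.8 kcal/mol; this step is among those counted and lies at the upper end of that span. For a further step in this class, take 1.3 kcal/mol off its reaction energy at M06-2X/def2-TZVP to estimate the one at ωB97M-V/def2-TZVP; the margin is 0.7 kcal/mol, as far as that span reaches from the median; the margin is on the shift between the two levels alone, not on how accurate either level is. On this step: -100.2 kcal/mol less 1.3 kcal/mol gives -101.5 kcal/mol; the value computed at ωB97M-V/def2-TZVP is -101.0 kcal/mol; 0.5 kcal/mol apart, inside the margin.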